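Let us put the step on the board: `C1CC12[CH:8]=[CH:2][CH:1]=[CH:9]2.Fc1cccc([CH:7]=[O:4])c1>>Fc1cccc([C@H:7]2[C@@H:8]3C4(CC4)[C@@H:9]([CH:1]=[CH:2]3)[O:4]2)c1`. The left-hand ring system is a five-membered ring with two double bonds and a cyclopropane ring joined in spiro fashion at its one saturated carbon. That spiro carbon stands directly next to C8 and C9, the two ends of the diene, while C1 and C2 are its inner carbons. In the other molecule, C7 is the aldehyde carbon and O4 is its oxygen. C7 also carries a hydrogen and a benzene ring with a fluorine meta to C7. In the product, O4 bridges C7 and C9, and C7 is bonded to C8.

As drawn, from left to right, this step is a hetero-Diels-Alder reaction of a diene with a heterodienophile.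

Now we read the bond changes from the drawing. C8-C7 forms and C9-O4 forms. C7-O4 drops to a single bond, C8-C2 drops to a single bond, C1-C9 drops to a single bond, and C2-C1 rises to a double bond. The transition state is endo, and its reacting atoms form a ring of six atoms.

How high is the saddle point? From where do we count it, and what happens to that count when we change the method?

We need one convention: unless the sentence names something else, read every energy as electronic energy at ωB97M-V/def2-TZVP on geometries from B3LYP-D3(BJ)/def2-SVP in the gas phase and every barrier as measured from the separated molecules. Our two molecules face a barrier of 21.2 kcal/mol in electronic energy above the separated molecules at ωB97M-V/def2-TZVP//B3LYP-D3(BJ)/def2-SVP in the gas phase. The two partners also have a complex, and that minimum is a starting point of its own. The same saddle point carries a barrier of 26.6 kcal/mol in electronic energy above the complex of the two partners at ωB97M-V/def2-TZVP//B3LYP-D3(BJ)/def2-SVP in the gas phase.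

How far apart do the two zeros lie at the level of the geometries? Counted from the complex of the two partners the barrier in electronic energy at B3LYP-D3(BJ)/def2-SVP in the gas phase is 7.3 kcal/mol higher than counted from the separated molecules. One caution: in a basis of this size each partner borrows the other's basis functions once the two are close, which lowers the complex and the transition state by a few kcal/mol against the separated molecules (basis-set superposition).

Now we leave the zero alone and keep the geometries, changing only the method applied to them. Side by side, the barrier in electronic energy above the separated molecules in the gas phase, always with the saddle point and the minima on both sides as optimised at B3LYP-D3(BJ)/def2-SVP, comes to 18.9 kcal/mol at B3LYP-D3(BJ)/def2-SVP, 27.1 kcal/mol at B3LYP/6-31G(d), 18.2 kcal/mol at B3LYP-D3(BJ)/6-31G(d), 18.1 kcal/mol at PBE0-D3(BJ)/def2-TZVP and 21.2 kcal/mol at ωB97M-V/def2-TZVP. We compare the levels one at a time with the level of the geometries. Take the uncorrected functional: in electronic energy in the gas phase, the change from B3LYP-D3(BJ)/def2-SVP to B3LYP/6-31G(d)//B3LYP-D3(BJ)/def2-SVP raises the barrier, counted from the separated molecules, by 8.2 kcal/mol. Restore the correction, and in electronic energy in the gas phase, the change from B3LYP-D3(BJ)/def2-SVP to B3LYP-D3(BJ)/6-31G(d)//B3LYP-D3(BJ)/def2-SVP moves the barrier, counted from the separated molecules, by 0.7 kcal/mol: the two values count as about the same. Then we turn to the other functional: in electronic energy in the gas phase, the change from B3LYP-D3(BJ)/def2-SVP to PBE0-D3(BJ)/def2-TZVP//B3LYP-D3(BJ)/def2-SVP moves the barrier, counted from the separated molecules, by 0.8 kcal/mol: the two values count as about the same.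

What does a surrounding medium do to the barrier? We take the continuum models in pairs. Going from the gas phase to a conductor-like polarizable continuum model of acetonitrile at B3LYP-D3(BJ)/def2-SVP, in electronic energy, moves the barrier, counted from the separated molecules, by 0.9 kcal/mol: the two values count as about the same, and going from the gas phase to the SMD (solvation model based on density) continuum model of acetonitrile at B3LYP-D3(BJ)/def2-SVP, in electronic energy, raises the barrier, counted from the separated molecules, by 1.8 kcal/mol. In the second pair, going from the gas phase to a conductor-like polarizable continuum model of toluene at B3LYP-D3(BJ)/def2-SVP, in electronic energy, moves the barrier, counted from the separated molecules, by 0.5 kcal/mol: the two values count as about the same, and going from the gas phase to the SMD (solvation model based on density) continuum model of toluene at B3LYP-D3(BJ)/def2-SVP, in electronic energy, raises the barrier, counted from the separated molecules, by 1.7 kcal/mol.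

Where does the step lead? The path shows a reaction energy of 4.7 kcal/mol in electronic energy between the minima at the two ends of the path at B3LYP-D3(BJ)/def2-SVP in the gas phase. The step also has a reaction energy of -0.9 kcal/mol in electronic energy between the minima at the two ends of the path at ωB97M-V/def2-TZVP//B3LYP-D3(BJ)/def2-SVP in the gas phase.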